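Start with what the drawing shows, and trust nothing else yet. The bromo member is drawn as `C/[N:5]=[C:7](\C)[O:6][c:1]1ccccc1Br>>C[N:5]([C:7](C)=[O:6])[c:1]1ccccc1Br`. Ring carbon C1 carries O6, O6 is joined to C7, and C7 carries a methyl group and a double bond to N5, which bears the other methyl group. C1-N5 forms and C1-O6 breaks, so the ring moves from O6 to N5. O6-C7 rises to a double bond and C7-N5 drops to a single bond.

What differs between the members is one group, on the ring carbon next to C1. There the bromo member has bromine, and the propanoyl member, `CCC(=O)c1ccccc1O/C(C)=N/C`, has a propanoyl group. Neither group sits on a reacting atom, yet each sits right beside one.

What should that change do? The forecaster pictured negative charge building on the ring at the transition state. It reasoned that the ring carbon next to C1 would be the place to take up that charge. The forecaster thought bromine would give that charge poor help. It argued that the propanoyl carbonyl would spread the charge onto its oxygen. The forecaster concluded that the propanoyl member would have the lower barrier and guessed a size for the gap.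

What follows is electronic energy at ωB97M-V/def2-TZVP on geometries from B3LYP-D3(BJ)/def2-SVP in the gas phase wherever nothing else is named, with each barrier counted from the reactant at its lowest located minimum. Now the two barriers. The blind forecast that the propanoyl member would have the lower barrier holds: the barrier in electronic energy above the reactant at its lowest located minimum at ωB97M-V/def2-TZVP//B3LYP-D3(BJ)/def2-SVP in the gas phase for the bromo member, 39.2 kcal/mol, is higher than that for the propanoyl member, 34.4 kcal/mol. How far apart do they stand? In the calculation, the barrier in electronic energy above the reactant at its lowest located minimum at ωB97M-V/def2-TZVP//B3LYP-D3(BJ)/def2-SVP in the gas phase of the bromo member lies 4.8 kcal/mol above that of the propanoyl member. The blind forecast of 5.0 kcal/mol for the gap by which the propanoyl member would lie below the other, both barriers taken in electronic energy above the reactant at its lowest located minimum at ωB97M-V/def2-TZVP//B3LYP-D3(BJ)/def2-SVP in the gas phase, came out 0.2 kcal/mol too large, which counts as a hit.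

What differs at the saddle points themselves? Before any bond is judged, note that bond orders are Wiberg bond orders in the IAO basis, at B3LYP-D3(BJ)/def2-SVP. The changed group stands next to C1, and two bonds at C1 are the ones to check. Start with the bond that forms: how far has it come, and how long is it? In the computed structures, the share of its change in bond order that C1-N5 has made at the transition state of the propanoyl member, 56%, and that at the transition state of the bromo member, 54%, are about the same. The optimised geometries have C1-N5 measuring 1.79 Å at the transition state of the bromo member, beside C1-N5 measuring 1.76 Å at the transition state of the propanoyl member.

Then the bond that breaks: what is its share? The share of its change in bond order that C1-O6 has made at the transition state of the bromo member, 38%, is larger than that at the transition state of the propanoyl member, 29%. And its distance? C1-O6 at the transition state of the bromo member, 1.66 Å, is longer than that bond at the transition state of the propanoyl member, 1.57 Å.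

Which bond is further along inside each member? At the transition state of the propanoyl member, C1-O6 is less advanced than C1-N5, and C1-N5 is further along than C1-O6 at the transition state of the bromo member. Where on the path do these saddle points lie? The transition state is central in both members. Does the end of the step differ? For the whole step, the calculation finds that the reaction energy in electronic energy between the separate, relaxed molecules of the two sides at ωB97M-V/def2-TZVP//B3LYP-D3(BJ)/def2-SVP in the gas phase for the propanoyl member, -18.9 kcal/mol, and that for the bromo member, -19.7 kcal/mol, are about the same.

Does the barrier go along with the C1-O6 distance at the transition state?

In this pair the lower barrier in electronic energy above the reactant at its lowest located minimum at ωB97M-V/def2-TZVP//B3LYP-D3(BJ)/def2-SVP in the gas phase goes with the shorter C1-O6 distance at the transition state.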